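The first thought on seeing this step goes to the ring on the left and to what leaves it: `C[C:1]1=[C:5](Cl)[CH2:6][O:7][S@:3](=O)[CH2:4]1>>C[C:1]([C:5](Cl)=[CH2:6])=[CH2:4].O=[S:3]=[O:7]`. The step drawn here, read from left to right, is a retro-hetero-Diels-Alder loss of sulfur dioxide from a sultine to a diene.

Start with what the drawing shows. The ring has six atoms: C1, C5, C6, O7, S3 and C4. C1 and C5 share the ring double bond, with a methyl group on C1 and a chlorine on C5. S3 carries a second oxygen outside the ring. Two bonds break, C4-S3 and C6-O7. C1-C5 drops to a single bond, while C4-C1 and C5-C6 rise to double bonds. On the right, C4 and C6 are the two methylene ends of the diene. S3 leaves with both of its oxygens as sulfur dioxide, and O7-S3 rises to a double bond.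

Someone holding only these structures would picture one ring coming apart in a single move. Both breaking bonds run to the same leaving fragment, so they should lengthen as one event. The forecaster reasoned that the two bonds are very different all the same. It thought the carbon-sulfur bond long and weak. It also argued that a lone pair developing on sulfur should be well stabilized, but this premise is mistaken: sulfur already has its lone pair in the sultine and simply keeps it in sulfur dioxide. The forecaster concluded that C4-S3 should be stretched well past any normal bond at the transition state. The carbon-oxygen bond should be stretched only moderately. For the height of the climb, the forecaster judged this kind of ring to be fragile because of that weak carbon-sulfur bond. It assumed that the energy change of the whole step should be close to thermoneutral, so the transition state should lie roughly midway along the path.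

Geometry comes first, since the two stretched bonds can be looked at directly. For the carbon-sulfur bond, the calculation has C4-S3 measuring 1.84 Å at the reactant end of the path, and then C4-S3 measuring 2.32 Å at the transition state. The forecast of 2.50 Å for C4-S3 proved 0.18 Å too long.

The carbon-oxygen bond is next, with C6-O7 measuring 1.42 Å at the reactant end of the path, and then C6-O7 measuring 1.95 Å at the transition state. The forecast of 2.00 Å for C6-O7 proved 0.05 Å too long, which counts as a hit.

Lengths alone leave open how much bonding remains, and the bond orders speak to that. By bond order is meant the Wiberg bond order in the IAO basis, by charge the IAO charge, at B3LYP-D3(BJ)/def2-SVP. The bond order of C4-S3 at the transition state, 0.40, and that of C6-O7, 0.41, are about the same. The rest of the ring has been moving in the same event. The saddle point has a bond order of 1.39 for C4-C1 at the transition state, a bond order of 1.40 for C5-C6 and a bond order of 1.36 for C1-C5. Between sulfur and the departing ring oxygen stands a bond order of 1.11 for O7-S3.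

How far has the whole change come at that point? C4-S3 stands at 56% of its change in bond order, and C6-O7 stands at 57% of its change in bond order. The pair shows a synchronicity of 0.99 at the transition state. The blind forecast that the transition state would be central holds: the transition state is central. Along the path the bonds change in one stage.

A quick look at the charges on the atoms of the breaking carbon-oxygen bond comes next. The oxygen carries -0.56 e on O7 at the reactant end of the path, and then -0.66 e on O7 at the transition state. Its carbon partner carries -0.06 e on C6 at the reactant end of the path, and then -0.13 e on C6 at the transition state.

That leaves the energies, and the convention for them has to be fixed. The setting, unless another is named: electronic energy, ωB97M-V/def2-TZVP//B3LYP-D3(BJ)/def2-SVP, the gas phase, with a barrier measured from the reactant at its lowest located minimum. This step's numbers are for its exo transition state, which lies above the endo one. For the step as a whole, the two sides are separated by a reaction energy of 10.0 kcal/mol in electronic energy between the separate, relaxed molecules of the two sides at ωB97M-V/def2-TZVP//B3LYP-D3(BJ)/def2-SVP in the gas phase. A surrounding medium is worth one check. The barrier, counted from the reactant at its lowest located minimum, moves by 0.1 kcal/mol on the way from the gas phase into the SMD (solvation model based on density) continuum model of acetonitrile, at B3LYP-D3(BJ)/def2-SVP, in electronic energy: the two values count as about the same.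

Last comes the climb itself, across the methods used on the same structures. Keeping the structures of the saddle point and of the minima on both sides as B3LYP-D3(BJ)/def2-SVP gave them, the barrier in electronic energy above the reactant at its lowest located minimum in the gas phase is 22.9 kcal/mol at B3LYP-D3(BJ)/def2-SVP, 21.9 kcal/mol at B3LYP-D3(BJ)/6-31G(d), 18.4 kcal/mol at B3LYP-D3(BJ)/def2-TZVP, 31.3 kcal/mol at ωB97X-D/def2-SVP and 27.9 kcal/mol at ωB97M-V/def2-TZVP. The blind forecast of 23.0 kcal/mol for the barrier in electronic energy above the reactant at its lowest located minimum at ωB97M-V/def2-TZVP//B3LYP-D3(BJ)/def2-SVP in the gas phase proved 4.9 kcal/mol too low.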